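`CO[B-:5](OC)([CH2:9]OC(C)=O)[O:6][OH:2]`

Notes to self on what "the barrier" of one saddle point means. Boron B5 carries a formal negative charge and four groups: two methoxy groups, the methylene carbon C9, and the peroxide oxygen O6, which in turn is bonded to the hydroxyl oxygen O2. The other substituent on C9 is an ester oxygen. The reaction as drawn: `CO[B-:5](OC)([CH2:9]OC(C)=O)[O:6][OH:2]>>CO[B-:5](OC)([O:6][CH2:9]OC(C)=O)[OH:2]`. Reading across the arrow, C9 is bonded to O6 in the product, and O2 is bonded to B5 as a hydroxyl group. The two methoxy groups stay on boron, and the ester end stays on C9. So C9-O6 forms, B5-O2 forms, C9-B5 breaks and O6-O2 breaks: two bonds form and two break.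

The step drawn here, read from left to right, is a 1,2-shift of a carbon group from boron to oxygen in the hydroperoxide adduct of a boronic ester or a borane, the kind of step met in its oxidation.

What needs sorting out for this one saddle point? How high is the barrier? From which point is it counted, and how far apart do the possible starting points lie? What becomes of the number on the same geometries at other levels of theory?

Start with the reference number. For everything below, here the level is ωB97M-V/def2-TZVP//B3LYP-D3(BJ)/ma-def2-SVP (with p functions on hydrogen) in a conductor-like polarizable continuum model of water, energies are told in electronic energy and a barrier is measured from the reactant at its lowest located minimum, save where something else is named; the geometries were optimised in that medium too. The calculation gives a 33.0 kcal/mol barrier at ωB97M-V/def2-TZVP//B3LYP-D3(BJ)/ma-def2-SVP (with p functions on hydrogen) in a conductor-like polarizable continuum model of water, in electronic energy, above the reactant at its lowest located minimum.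

Next, the other starting point of the count gives a 31.8 kcal/mol barrier at ωB97M-V/def2-TZVP//B3LYP-D3(BJ)/ma-def2-SVP (with p functions on hydrogen) in a conductor-like polarizable continuum model of water, in electronic energy, above the minimum at the reactant end of the path.

Now the level of theory. On the geometries optimised at B3LYP-D3(BJ)/ma-def2-SVP (with p functions on hydrogen), the saddle point's and those of the minima on both sides, the barrier in electronic energy above the reactant at its lowest located minimum in a conductor-like polarizable continuum model of water comes to 21.4 kcal/mol at B3LYP-D3(BJ)/ma-def2-SVP (with p functions on hydrogen), 26.5 kcal/mol at PBE0-D3(BJ)/def2-TZVP, 30.4 kcal/mol at ωB97X-D/def2-TZVP and 33.0 kcal/mol at ωB97M-V/def2-TZVP.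

Where does the step lead? The step has a -89.0 kcal/mol reaction energy at ωB97M-V/def2-TZVP//B3LYP-D3(BJ)/ma-def2-SVP (with p functions on hydrogen) in a conductor-like polarizable continuum model of water, in electronic energy, between the minima at the two ends of the path. The path shows a -88.6 kcal/mol reaction energy at B3LYP-D3(BJ)/ma-def2-SVP (with p functions on hydrogen) in a conductor-like polarizable continuum model of water, in electronic energy, between the minima at the two ends of the path.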